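For the two ring openings `COc1ccc([C:5]2=[CH:1][S:2][C@@H:9]2C)cc1>>COc1ccc(/[C:5]([CH:1]=[S:2])=[CH:9]\C)cc1` and `C[C@H:9]1[S:2][CH:1]=[C:5]1F>>C/[CH:9]=[C:5](\F)[CH:1]=[S:2]`, what does exchanging the 4-methoxyphenyl group on C5 for fluoro do to the barrier, to the transition state and to the end of the step?

S2-C9 is the one bond that has to be broken, and no atoms that start apart have to be joined. The other bonds of the ring shift around that break: S2-C1 rises to a double bond, C5-C9 rises to a double bond, and C1-C5 drops to a single bond. Both reactants hold a four-membered ring with one sulfur atom and one double bond, and that ring opens to a chain.

The two reactions differ in one group, the one on C5. The methyl group on C9 and the hydrogen on C1 are common to both. The 4-methoxyphenyl member joins C5 to a ring carbon, and the fluoro member joins C5 to a fluorine atom. C5 itself neither gains nor loses a bond as drawn: it stays joined to C1 and to C9. It stands next to C9, the carbon that gives up its bond to sulfur. Does the change on C5 reach the barrier? Does it reach the two ends of the breaking bond, and the place where the step ends?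

The barrier comes next. What follows is electronic energy at ωB97M-V/def2-TZVP on geometries from B3LYP-D3(BJ)/def2-SVP in the gas phase, with each barrier counted from the reactant at its lowest located minimum, wherever nothing else is named. From the 4-methoxyphenyl member to the fluoro member the barrier in electronic energy above the reactant at its lowest located minimum at ωB97M-V/def2-TZVP//B3LYP-D3(BJ)/def2-SVP in the gas phase goes up by 1.2 kcal/mol, from 27.7 kcal/mol to 28.9 kcal/mol.

Now the saddle point of each member. The bond orders are of Wiberg's kind, in the IAO basis and the charges are IAO charges, at B3LYP-D3(BJ)/def2-SVP. The transition state is central in both members. S2-C9 is the bond that breaks, and the calculation gives a charge at each of its ends. What does the sulfur end, S2, carry in each member? The charge on S2 at the transition state of the 4-methoxyphenyl member, -0.08 e, is more negative than that at the transition state of the fluoro member, -0.05 e. And the carbon end, C9, the atom beside the changed group? The charge on C9 at the transition state of the 4-methoxyphenyl member, -0.02 e, is more positive than that at the transition state of the fluoro member, -0.05 e.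

The step ends in the open chains `C/[CH:9]=[C:5](/[CH:1]=[S:2])c1ccc(OC)cc1` and `C/[CH:9]=[C:5](\F)[CH:1]=[S:2]`, each with S2 doubly bonded to C1 and C9 doubly bonded to C5. Where does each chain lie against its own reactant? The reaction energy in electronic energy between the reactant and the product, each at its lowest located minimum at ωB97M-V/def2-TZVP//B3LYP-D3(BJ)/def2-SVP in the gas phase for the fluoro member, -3.9 kcal/mol, is lower than that for the 4-methoxyphenyl member, -0.1 kcal/mol.

How far does the effect on the barrier hang on the method chosen? The barrier in electronic energy above the reactant at its lowest located minimum at B3LYP-D3(BJ)/def2-SVP in the gas phase for the 4-methoxyphenyl member, 22.3 kcal/mol, and that for the fluoro member, 22.6 kcal/mol, are about the same.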